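A methylsulfonyl group on a benzene ring and a five-membered ring on the other end of the moving bond sit at the axis of both molecules, `S([c:8]1ccc[cH:6][c:5]1-[c:1]1[cH:7]n(C(C)=O)c2[c:10]1[cH:3]c(OCCC)cc2)(=[O:2])(=O)C`, compound P, and `[O:14]=S(=O)(C)[c:19]1cc(C(N=C(N)N)=O)c(C)[cH:11][c:20]1-[n:12]1[cH:15]cn[c:16]1[CH3:17]`, compound Q. Each shows a rotation about the bond that joins two aromatic rings, by way of the flat form. In both drawings the axis runs from a benzene ring to a five-membered ring, and the sulfonyl group stands on the benzene side. The drawings part at the axis atoms: C1-C5 joins carbon to carbon, whereas N12-C20 joins a ring nitrogen to carbon. The five-membered partner in compound P belongs to an indole with an acetyl group on its nitrogen and a propoxy group on its benzene ring; the partner in compound Q is an imidazole, and the benzene ring there also holds a methyl group and an acylguanidine group. Both geometries and energies were computed with OrbMol v2, which is a neural network potential. To read each passage, pair the atoms beside the axis with their neighbours in the other ring, then find the hydrogen or oxygen each one carries.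

Compound P comes first. Next to the axis of compound P, C7 bears a hydrogen, C10 belongs to a fused ring, C6 bears a hydrogen and C8 bears a sulfonyl group. Here C7 lies between C1 and the acetylated nitrogen, H7 sits on C7, H6 sits on C6, H3 sits on the indole carbon bonded to C10, and O2 belongs to the sulfonyl group. The benzene ring at C5 carries that sulfonyl group as its only substituent. Going through the plane brings C10 of compound P past C6 and C7 past C8. The twist about C1-C5 of compound P moves from about 50° through 0° at the transition state to about 50°, and the torsion angle C10-C1-C5-C8 of compound P is 180° at the saddle point. Where C10 of compound P passes C6, H3···H6 closes to 1.70 Å at the saddle. C1-C5 of compound P moves from 1.47 Å through 1.48 Å at the saddle to 1.47 Å, and the angle C1-C5-C8 of compound P moves from 124° through 128° at the saddle to 124°. Gas-phase electronic energy is meant, measured from the first minimum. The passage crosses a saddle point 8.2 kcal/mol above the start for compound P. One starting conformer of each molecule was followed. The end of compound P lies at 0.1 kcal/mol against the start, which counts as level. The potential aims to copy ωB97M-V in def2-TZVPD.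

Compound Q follows. Next to the axis of compound Q, C16 bears a methyl group, C15 bears a hydrogen, C19 bears a sulfonyl group and C11 bears a hydrogen. Both C15 and C16 are bonded to N12, H17 belongs to the methyl group on C16, H15 sits on C15, H11 sits on C11, and O14 belongs to the sulfonyl group. The acylguanidine group sits across the benzene ring from C20, and the ring methyl group stands beside C11. Going through the plane brings C16 of compound Q past C11 and C15 past C19. In the first minimum the angle between the two ring planes of compound Q is about 70°, at the saddle point 5°, in the second minimum about 85°, and at the transition state the torsion C16-N12-C20-C19 of compound Q comes to 176°. Where C16 of compound Q passes C11, the nearest approach is H17···H11 at 1.92 Å. N12-C20 of compound Q moves from 1.42 Å through 1.43 Å in the transition state to 1.42 Å, and the angle N12-C20-C11 of compound Q reads 117° at the saddle point, against 119° in the first minimum and 118° in the second minimum. The same motion meets a 16.4 kcal/mol barrier for compound Q. Each molecule has one located saddle point here, and others may exist. End minus start of compound Q comes to 0.6 kcal/mol, and the two count as level. Compound P passes over a barrier 8.2 kcal/mol lower than that of compound Q. The sulfonyl-side contacts stand beside that figure: where C7 of compound P passes C8, H7···O2 closes to 2.26 Å in the transition structure, and at the saddle point, where C15 of compound Q meets C19, H15···O14 is down to 1.98 Å. These are different molecules, so a gap in barrier need not come from the axis alone.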